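Start at the reactant end of the path, before any bond has started to change: two separate molecules, and the whole step as drawn is `[CH2:6]=[CH:9][CH:7]=[O:8].C1CO[CH:3]=[CH:1]C1>>C1CO[C@@H:3]2[O:8][CH:7]=[CH:9][CH2:6][C@@H:1]2C1`. As drawn, from left to right, this step is a hetero-Diels-Alder reaction of a heterodiene with an alkene.

The heterodiene is `[CH2:6]=[CH:9][CH:7]=[O:8]`, propenal, a chain of four heavy atoms: C6, C9, C7, O8. Going along it, C6 is a plain methylene end, doubly bonded to C9. C9 carries one hydrogen and is singly bonded to C7. C7 carries one hydrogen and is doubly bonded to O8, the carbonyl oxygen, which has no other partner. Note to self: this chain bears no substituent, just hydrogens.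

The alkene is `[CH:1]1=[CH:3]OCCC1`, a dihydropyran: a six-membered ring of five carbons and one oxygen, with its one double bond between C1 and C3. The two alkene carbons are different. C3 carries one hydrogen and the ring oxygen. C1 carries one hydrogen and a ring methylene group. The other two methylene groups complete the ring, one of them attached to the ring oxygen.

Now the bonds. Two bonds form: C6-C1 forms, joining the methylene end of the chain to the alkene carbon that bears the ring methylene, and O8-C3 forms, joining the carbonyl oxygen to the alkene carbon that bears the ring oxygen. Four drawn bonds change order in the same step: C9-C7 rises to a double bond, while C6-C9, C7-O8 and C1-C3 each drop to a single bond. At the saddle point the reacting atoms C6, C9, C7, O8, C3 and C1 form a ring of six atoms, and the transition state is exo.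

The product is `[CH:9]1=[CH:7][O:8][C@H:3]2OCCC[C@H:1]2[CH2:6]1`: two six-membered rings sharing C1 and C3. The new ring runs C3, O8, C7, C9, C6, C1, with its double bond between C7 and C9, so O8 sits on an alkene carbon. C3 now carries two oxygens, the old ring oxygen and O8, plus one hydrogen. C1 carries C6, C3, the ring methylene and one hydrogen. Both are drawn as stereocentres. C6 ends up as a methylene group between C1 and C9.

Counted from the complex of the two partners, the energies are electronic, at B3LYP-D3(BJ)/def2-SVP in the gas phase; how far a bond has come is measured by the share made of its change in Wiberg bond order from end to end of the path. The barrier comes to 21.2 kcal/mol, the reaction energy to -29.2 kcal/mol. The saddle point has C6-C1 at 1.99 Å (bond order 0.52) and O8-C3 at 2.30 Å (bond order 0.20). At the saddle point the two forming bonds have come 37% of their way on the mean; its class, 165 steps computed alike, has a median of 35%, with eight of ten from 28% to 42%: this step lies inside that span. Up to a reaction energy of -29.0 kcal/mol, their median, these steps make up the more downhill half, with saddle points at a median of 30%; the other half at 39%: in this class the bonds have come less far at the saddle points of the more downhill steps; this step is of the more downhill half. Three classes, computed alike and ordered by their median reaction energies, each with that median and, behind it, the median of how far the bonds have come at its saddle points: a 1,3-dipolar cycloaddition of a nitrile sulfide to an alkene, 410 steps: -33.6 kcal/mol, 27%; this step's class, 165 steps: -29.0 kcal/mol, 35%; a loss of dihydrogen from a cyclohexa-1,4-diene to an arene, 45 steps: -3.4 kcal/mol, 47%. Of every 100 steps of this step's class 63 have the bond in C6-C1's place further along at the saddle point, 0 the one in O8-C3's place, and in 37 the two are level or no call can be made; in this step C6-C1 is the further along. In this step's class the bonds have come within 7 points of the class's median in eight of ten or more of the steps: so much to allow for on a next step of the class; less far the more downhill that next step is. At the more reliable ωB97M-V/def2-TZVP the median reaction energy for the 1,3-dipolar cycloaddition of a nitrile sulfide to an alkene would be about -44 kcal/mol in place of -33.6 kcal/mol.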